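Start with the groups on the reacting atoms, as drawn: `N#CC[N:5]=[N+:8]=[N-:4].CC(=O)N(C)C[C:7]#[CH:6]>>CC(=O)N(C)C[c:7]1[n:5](CC#N)[n:8][n:4][cH:6]1`. The azide chain runs N5, N8, N4: N5 carries a cyanomethyl group, and N4 is the bare end. In the alkyne, C6 is the terminal carbon with its hydrogen, and C7 carries a methylene group leading to the nitrogen of an amide. As drawn, from left to right, this step is a 1,3-dipolar cycloaddition of an azide to an alkyne. What must happen? N5-C7 forms and N4-C6 forms, so a ring of five atoms closes, with the two substituents on the neighbouring ring atoms N5 and C7.

How high should the barrier be from these structures alone? The forecaster reasoned that the cyanomethyl group would withdraw electron density from the azide. It thought that the alkyne would be essentially unactivated. The forecaster concluded that neither partner should be strongly polarised toward the other. It also reasoned that putting the two substituents side by side would cost some energy against the alternative approach. The barrier should then sit a bit above that of the parent reaction.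

And the energy of the whole step? The forecaster reasoned that turning a triple bond and an azide into a triazole ring with two new sigma bonds should be strongly exothermic. It expected the substituents to change this only modestly.

Now to the calculation: what follows is electronic energy at ωB97M-V/def2-TZVP on geometries from B3LYP-D3(BJ)/def2-SVP in the gas phase, with each barrier counted from the separated molecules, wherever nothing else is named. So how high is the saddle point? The calculation gives a barrier of 11.7 kcal/mol at ωB97M-V/def2-TZVP//B3LYP-D3(BJ)/def2-SVP in the gas phase, in electronic energy, above the separated molecules. On that height, the blind forecast of 24.0 kcal/mol for the barrier in electronic energy above the separated molecules at ωB97M-V/def2-TZVP//B3LYP-D3(BJ)/def2-SVP in the gas phase lies 12.3 kcal/mol over the calculated value.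

Other levels can be put on the same structures. What does each give? On the geometries optimised at B3LYP-D3(BJ)/def2-SVP, the saddle point's and those of the minima on both sides, the barrier in electronic energy above the separated molecules in the gas phase comes to 4.3 kcal/mol at B3LYP-D3(BJ)/def2-SVP, 9.6 kcal/mol at B3LYP-D3(BJ)/def2-TZVP, 8.6 kcal/mol at M06-2X/6-31G(d), 4.8 kcal/mol at PBE0-D3(BJ)/def2-SVP and 11.7 kcal/mol at ωB97M-V/def2-TZVP.

Now take each against the level that made the geometries. With B3LYP-D3(BJ)/def2-SVP as the reference, B3LYP-D3(BJ)/def2-TZVP//B3LYP-D3(BJ)/def2-SVP gives a barrier, counted from the separated molecules, that is 5.3 kcal/mol higher, in electronic energy in the gas phase. Next, with B3LYP-D3(BJ)/def2-SVP as the reference, M06-2X/6-31G(d)//B3LYP-D3(BJ)/def2-SVP gives a barrier, counted from the separated molecules, that is 4.3 kcal/mol higher, in electronic energy in the gas phase. And the remaining one? With B3LYP-D3(BJ)/def2-SVP as the reference, PBE0-D3(BJ)/def2-SVP//B3LYP-D3(BJ)/def2-SVP moves the barrier, counted from the separated molecules, by no more than 0.5 kcal/mol, in electronic energy in the gas phase: the two values count as about the same.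

Where does the step lead? It ends at `CC(=O)N(C)Cc1cnnn1CC#N`, with the ring closed. The step shows a reaction energy of -70.9 kcal/mol at ωB97M-V/def2-TZVP//B3LYP-D3(BJ)/def2-SVP in the gas phase, in electronic energy, between the minima at the two ends of the path. It also shows a reaction energy of -70.1 kcal/mol at B3LYP-D3(BJ)/def2-SVP in the gas phase, in electronic energy, between the minima at the two ends of the path. The calculation adds a reaction energy of -81.2 kcal/mol at ωB97M-V/def2-TZVP//B3LYP-D3(BJ)/def2-SVP in the gas phase, in electronic energy, between the separate, relaxed molecules of the two sides. The blind forecast of -61.0 kcal/mol for the reaction energy in electronic energy between the separate, relaxed molecules of the two sides at ωB97M-V/def2-TZVP//B3LYP-D3(BJ)/def2-SVP in the gas phase lies 20.2 kcal/mol over the calculated value.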